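In the reaction `Clc1cccc(/[CH:9]=[S+:3]/[O-:1])c1.CS[CH:4]=[CH2:2]>>CS[C@@H:4]1[C@@H:9](c2cccc(Cl)c2)[S:3][O:1][CH2:2]1`, C9 bears one hydrogen and a phenyl ring with chlorine at the meta position, S3 stands between C9 and O1, and the drawing gives S3 a formal positive charge and O1 a formal negative one. On the other molecule, C4 bears a methylthio group and C2 is a bare methylene end.

As drawn, from left to right, this step is a 1,3-dipolar cycloaddition of a sulfine (a thiocarbonyl oxide) to an alkene.

Partner A is `[O-:1]/[S+:3]=[CH:9]/c1cccc(Cl)c1`, which bears O1, S3 and C9, and partner B is `[CH2:2]=[CH:4]SC`, which bears C2 and C4. Two bonds form: C9-C4 and O1-C2. As drawn, C4-C2 drops to a single bond, and C9-S3 drops to a single bond as well. The product holds a five-membered ring in which sulfur and oxygen are neighbours.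

The forecaster reasoned that the nucleophilic end C2 was being sent to the electron-rich oxygen. It judged both partial bonds to be somewhat mismatched for that reason. The forecaster reasoned that the aryl group on C9 and the methylthio group on C4 would keep the carbon-carbon contact long. The oxygen should reach the bare C2 closely. The forecaster concluded that O1-C2 would be further along than C9-C4 at the transition state. It guessed a distance for each of the two bonds. The forecaster assumed that a path running against the polarity of both partners would cost more than a matched one. It reasoned that bringing two molecules into one tight arrangement would also carry an entropic price.

The saddle point comes next. The path taken is the exo one, and at the transition state the reacting atoms form a ring of five atoms. The path has a single stage, with a single imaginary frequency of 483i cm-1 at the saddle point. The optimised structure has 2.32 Å for C9-C4 and 1.99 Å for O1-C2 at the transition state. For comparison, the finished ring has a C9-C4 distance of 1.56 Å at the product end of the path and an O1-C2 distance of 1.42 Å. The blind forecast of 2.40 Å for C9-C4 at the transition state came out 0.08 Å too long, which counts as a hit. On the oxygen side, the forecast of 2.15 Å for O1-C2 came out 0.16 Å too long.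

How far has each bond come at this point? By bond order is meant the Wiberg bond order in the IAO basis, by charge the IAO charge, at B3LYP-D3(BJ)/def2-SVP. The bond order of O1-C2 at the transition state, 0.42, is larger than that of C9-C4, 0.33. The two bonds drawn double in the reactants show a bond order of 1.26 for C9-S3 at the transition state and a bond order of 1.46 for C4-C2. On average the two forming bonds stand at 38% of their change in bond order, and the saddle point is early. The blind forecast that O1-C2 would be further along than C9-C4 at the transition state has the numbers leaning in its favour: they put O1-C2 ahead, though not by enough on every measure for a firm call.

Which partner gives electrons? Partner B has given up 0.14 e of charge at the transition state, and partner A has taken up 0.14 e of charge at the transition state. The gap from the HOMO of partner B to the LUMO of partner A at B3LYP-D3(BJ)/def2-SVP, 3.0 eV, is smaller than the gap from the HOMO of partner A to the LUMO of partner B at B3LYP-D3(BJ)/def2-SVP, 6.7 eV.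

What remains is the cost of the step. What follows is free energy (harmonic, 1 atm) at ωB97M-V/def2-TZVP on geometries from B3LYP-D3(BJ)/def2-SVP in the gas phase wherever nothing else is named, with each barrier counted from the separated molecules. Bending each partner into shape is the opening question here: the electronic distortion energy of partner A at B3LYP-D3(BJ)/def2-SVP in the gas phase, 13.8 kcal/mol, is larger than that of partner B, 8.8 kcal/mol. Once bent, the partners meet with an electronic interaction energy of -13.3 kcal/mol between the two distorted partners at the transition state at B3LYP-D3(BJ)/def2-SVP in the gas phase.

The height of the step comes out as a 36.3 kcal/mol barrier in free energy (harmonic, 1 atm) above the separated molecules at ωB97M-V/def2-TZVP//B3LYP-D3(BJ)/def2-SVP in the gas phase. The blind forecast of 28.0 kcal/mol for the barrier in free energy (harmonic, 1 atm) above the separated molecules at ωB97M-V/def2-TZVP//B3LYP-D3(BJ)/def2-SVP in the gas phase came out 8.3 kcal/mol too low. The step closes with a reaction energy in free energy (harmonic, 1 atm) between the separate, relaxed molecules of the two sides at ωB97M-V/def2-TZVP//B3LYP-D3(BJ)/def2-SVP in the gas phase that comes to -15.4 kcal/mol.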